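`CC/[CH:4]=[N+:7](/C)[CH2-:3].COC[CH:1]=[CH2:5]`

What does exchanging the methyl group on C1 of the alkene for a methoxymethyl group do to the barrier and to the transition state of this cycloaddition?

As drawn, the methoxymethyl member is `CC/[CH:4]=[N+:7](/C)[CH2-:3].COC[CH:1]=[CH2:5]>>CC[C@H:4]1[N:7](C)[CH2:3][C@@H:1](COC)[CH2:5]1`. The dipole `[CH2-:3]/[N+:7](C)=[CH:4]\CC` carries a methyl group on its middle atom N7, an ethyl group on C4 and two hydrogens on C3. The alkene `[CH2:5]=[CH:1]COC` has two hydrogens on C5 and the methoxymethyl group on C1. In the other member, the alkene `[CH2:5]=[CH:1]C` has a methyl group on C1. C3-C1 forms and C4-C5 forms, and a ring of five atoms closes in the product `CC[C@@H:4]1[CH2:5][C@H:1](COC)[CH2:3][N:7]1C`. In both members the varied group sits directly on C1, an atom that gains a bond, and in the methoxymethyl group the oxygen stands one carbon away from C1.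

The forecaster reasoned that the methyl group would donate weakly and give the attacking dipole little help. The forecaster expected the carbon-oxygen bond of the methoxymethyl group to withdraw some density from C1, and that C3 should find C1 a more receptive partner. It reasoned that the oxygen might also make a weak polar contact with the hydrogens of the methyl group on N7. The forecaster concluded that the methoxymethyl member would have the lower barrier, and that the gap would be a matter of these two effects alone.

Here the level is ωB97M-V/def2-TZVP//B3LYP-D3(BJ)/def2-SVP in the gas phase, energies are told in electronic energy and a barrier is measured from the separated molecules, save where something else is named. The blind forecast that the methoxymethyl member would have the lower barrier holds: the barrier in electronic energy above the separated molecules at ωB97M-V/def2-TZVP//B3LYP-D3(BJ)/def2-SVP in the gas phase for the methyl member, 2.4 kcal/mol, is higher than that for the methoxymethyl member, -0.2 kcal/mol. Concerning the size of the gap, the blind forecast of 1.5 kcal/mol for the gap by which the methoxymethyl member would lie below the other, both barriers taken in electronic energy above the separated molecules at ωB97M-V/def2-TZVP//B3LYP-D3(BJ)/def2-SVP in the gas phase, came out 1.1 kcal/mol too small, which counts as a hit. Set side by side, the barrier in electronic energy above the separated molecules at ωB97M-V/def2-TZVP//B3LYP-D3(BJ)/def2-SVP in the gas phase of the methoxymethyl member lies 2.6 kcal/mol below that of the methyl member.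

Now the two transition states. Bond orders are Wiberg bond orders in the IAO basis and charges are IAO charges, at B3LYP-D3(BJ)/def2-SVP. The group stands on C1, and the bond to ask about now is C3-C1. Here, and for the charges on the four carbons that gain a bond, the two members are about the same in the C3-C1 distance, the charge on C4, the charge on C3, the charge on C5 and the charge on C1, all at the transition state.

C5, the end of the alkene with two hydrogens, takes the other new bond, C4-C5. For this bond, C4-C5 at the transition state of the methoxymethyl member, 2.51 Å, is longer than that bond at the transition state of the methyl member, 2.46 Å.

Bond against bond, C4-C5 at the transition state of the methoxymethyl member, 2.51 Å, and C3-C1, 2.52 Å, are about the same, and C4-C5 and C3-C1 are about equally far along at the transition state of the methoxymethyl member. Likewise, C4-C5 at the transition state of the methyl member, 2.46 Å, is shorter than C3-C1, 2.51 Å, and C4-C5 and C3-C1 are about equally far along at the transition state of the methyl member. Along the path, the transition state is early in both members.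

The step ends in the closed ring, and the reaction energy in electronic energy between the separate, relaxed molecules of the two sides at ωB97M-V/def2-TZVP//B3LYP-D3(BJ)/def2-SVP in the gas phase for the methoxymethyl member, -73.6 kcal/mol, is lower than that for the methyl member, -71.4 kcal/mol.

With the method used for the geometries, the barrier in electronic energy above the separated molecules at B3LYP-D3(BJ)/def2-SVP in the gas phase for the methoxymethyl member, -4.7 kcal/mol, is lower than that for the methyl member, -1.0 kcal/mol.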